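`Brc1ccc([C@H:1]([CH2:3][CH:2]=[CH2:8])[CH:4]=[CH2:7])cc1`

A bromophenyl ring sits on C1, and C1 also bears C3 and C4. C4 is doubly bonded to C7. C3 is joined to C2, which is doubly bonded to C8. The step as drawn is `Brc1ccc([C@H:1]([CH2:3][CH:2]=[CH2:8])[CH:4]=[CH2:7])cc1>>Brc1ccc(/[CH:1]=[CH:4]\[CH2:7][CH2:8][CH:2]=[CH2:3])cc1`.

As drawn, from left to right, this step is a Cope rearrangement.

C8-C7 forms and C3-C1 breaks. C2-C3 and C1-C4 each rise to a double bond, while C8-C2 and C4-C7 drop to single bonds. The bromophenyl ring stays on C1 in the drawn product, where C1 and C4 share a double bond. C3 becomes the methylene end of a terminal double bond with C2. The reacting atoms form a ring of six atoms, in the boat shape.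

From the structures one would expect two features to shape the barrier. The forecaster reasoned that the boat arrangement should suffer from eclipsing and an unfavourable orbital interaction. It reasoned that the aryl group on C1 should stabilise the radical character developing there, and it expected this to pull the barrier down. The forecaster expected breaking to lead for the same reason: C3-C1 should be stretched further along its way than C8-C7 is formed. The forecaster assumed a single concerted transition state with no intermediate. It reasoned that the new conjugation with the ring would make the step exothermic, and it expected the transition state to sit roughly midway along the path.

Now to the calculation. Here the level is B3LYP-D3(BJ)/def2-SVP in the gas phase, energies are told in electronic energy and a barrier is measured from the minimum at the reactant end of the path, save where something else is named. The bond orders are of Wiberg's kind, in the IAO basis.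

How do C8-C7 and C3-C1 stand near the start of the stretch? The point at 1% of the stretch of the path in which the bonds change has an electronic energy at B3LYP-D3(BJ)/def2-SVP in the gas phase of 17.6 kcal/mol above the minimum at the reactant end of the path, with 2.79 Å for C8-C7 (bond order 0.02), 1.66 Å for C3-C1 (0.89).

Where does the transition state lie? The transition state lies at 51% of the stretch of the path in which the bonds change. The blind forecast that the transition state would be central holds: the two forming and breaking bonds have made 48% of their change in bond order at the transition state, on average: by that measure (under 40% early, over 60% late) it is central; where it lies on the way, in per cent of the stretch, is another measure.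

How high is the saddle point? The calculation gives a 46.8 kcal/mol barrier at ωB97M-V/def2-TZVP//B3LYP-D3(BJ)/def2-SVP in the gas phase, in electronic energy, above the minimum at the reactant end of the path, and beside it stands a 37.3 kcal/mol barrier at B3LYP-D3(BJ)/def2-SVP in the gas phase, in electronic energy, above the minimum at the reactant end of the path. The blind forecast of 37.0 kcal/mol for the barrier in electronic energy above the minimum at the reactant end of the path at B3LYP-D3(BJ)/def2-SVP in the gas phase was 0.3 kcal/mol too low, which counts as a hit.

Do C3-C1 and C8-C7 change together or one after the other? C3-C1 has made half of its change by 41% of the stretch of the path in which the bonds change, and C8-C7 has made half of its change by 63% of that stretch. The blind forecast that C3-C1 would change before C8-C7 along the path holds: along the path C3-C1 changes before C8-C7. On the form of the path, the forecast that the path would run in one stage holds: the path runs in one stage.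

Turn again to C8-C7 and C3-C1 on the descent. The point at 74% of the stretch of the path in which the bonds change has an electronic energy at B3LYP-D3(BJ)/def2-SVP in the gas phase of 30.7 kcal/mol above the minimum at the reactant end of the path, with 2.05 Å for C8-C7 (bond order 0.66), 2.54 Å for C3-C1 (0.11). From the point at 74% of that stretch the energy has 34.5 kcal/mol yet to fall to the minimum at the product end of the path. The step shows a -3.8 kcal/mol reaction energy at B3LYP-D3(BJ)/def2-SVP in the gas phase, in electronic energy, between the minima at the two ends of the path.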